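`C[N-:8][N+:4]#[C:2]C(F)(F)F.CC(=O)OCC[C:6]#[CH:9]`

You have to make two bonds here, C2-C6 and N8-C9, and this is the reaction that makes them: `C[N-:8][N+:4]#[C:2]C(F)(F)F.CC(=O)OCC[C:6]#[CH:9]>>CC(=O)OCC[c:6]1[c:2](C(F)(F)F)[n:4][n:8](C)[cH:9]1`. The step drawn here, read from left to right, is a 1,3-dipolar cycloaddition of a nitrile imine to an alkyne.

What are you looking at on the left? The first reactant is an open chain: a methyl group on N8, then N4, then C2, then a trifluoromethyl group. N8 carries the formal negative charge and N4 the formal positive charge, and a triple bond joins N4 to C2. The second reactant is an acetate ester. From its alcohol oxygen, two methylene groups run to C6, a triple bond joins C6 to C9, and C9 carries one hydrogen at the end of the chain.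

And on the right? You have one molecule, a pyrazole ring of five atoms: C2, N4, N8, C9, C6, and back to C2. What does each new bond join? C2-C6 links the carbon bearing the trifluoromethyl group to the carbon bearing the ester chain. N8-C9 links the nitrogen bearing the methyl group to the carbon bearing the hydrogen. That puts the two carbon substituents on neighbouring ring atoms, with the methyl group on the ring nitrogen next to C9.

What is gone? No link between two atoms disappears, but you lose both triple bonds: C2-N4 and C6-C9 are drawn triple on the left and stand as ring bonds on the right. Both formal charges are gone as well.

The two levels differ in how the energy is computed, not in the structures: the geometries are those of B3LYP-D3(BJ)/def2-SVP; reaction energies are differences between the separate, relaxed molecules of the two sides; electronic energies in the gas phase are used throughout. This step's reaction energy reads -117.8 kcal/mol at B3LYP-D3(BJ)/def2-SVP and -107.1 kcal/mol at B3LYP-D3(BJ)/def2-TZVP; the shift is +10.7 kcal/mol. In this class, with 384 steps counted, the median shift is +8.7 kcal/mol, with eight of ten between +7.9 kcal/mol and +10.2 kcal/mol; this step is among those counted and lies over that span. With a further step of this class in hand, add 8.7 kcal/mol to its reaction energy at B3LYP-D3(BJ)/def2-SVP to estimate the one at B3LYP-D3(BJ)/def2-TZVP, give or take 1.5 kcal/mol, as far as that span reaches from the median; that margin is on the change of level alone. On this step: -117.8 kcal/mol plus 8.7 kcal/mol gives -109.1 kcal/mol; the value computed at B3LYP-D3(BJ)/def2-TZVP is -107.1 kcal/mol, 2.0 kcal/mol away, outside the margin.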